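Start with the groups on the reacting atoms, as you can read them in `[CH:4]#[N+:3][S-:6]` and `c1ccc([C:7](c2ncco2)=[O:9])cc1`. What sits on C4? One hydrogen, and that is all. C4 is the carbon end of a chain of three atoms: it is triply bonded to N3, and N3 is singly bonded to S6. N3 carries a formal positive charge and S6 a formal negative charge, and S6 bears no further group. And the other molecule? It is a ketone, with C7 doubly bonded to O9. O9 bears no further group, while C7 carries two rings: a phenyl group and an oxazole ring. The oxazole ring has five members, among them one oxygen and one nitrogen, and it is bonded to C7 through the carbon that stands between those two ring atoms. Here is the whole reaction as drawn: `[CH:4]#[N+:3][S-:6].c1ccc([C:7](c2ncco2)=[O:9])cc1>>c1ccc([C@@:7]2(c3ncco3)[S:6][N:3]=[CH:4][O:9]2)cc1`.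

As drawn, from left to right, this step is a 1,3-dipolar cycloaddition of a nitrile sulfide to a carbonyl group.

Which atoms meet? S6 meets C7, and C4 meets O9, so two bonds form. S6-C7 is a new bond, and C4-O9 is a new bond. The carbonyl bond O9-C7 drops to a single bond, and C4-N3 changes from triple to double as drawn. Does any bond break? None does: all four changes are new bonds or changes of order.

What is new in the product, `[CH:4]1=[N:3][S:6][C@@:7](c2ccccc2)(c2ncco2)[O:9]1`? A five-membered ring made of C7, S6, N3, C4 and O9, and it carries no formal charges. C4 keeps its hydrogen and now bears O9 as well. C7 now bears four different groups, the phenyl group, the oxazole ring, S6 and O9, and it is drawn as a stereocentre.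

Counted from the separated molecules; in this class two molecules meet at the saddle point; all at B3LYP-D3(BJ)/def2-SVP, geometries and harmonic frequencies too, as ideal gases at 298.15 K and 1 atm each.

Added here are the changes in zero-point energy and thermal enthalpy and the entropy term, which is minus the temperature times the change in entropy.

A correction of +12.3 kcal/mol leads from 2.1 kcal/mol in electronic energy to 14.4 kcal/mol in free energy.

By itself the entropy term is +11.8 kcal/mol: two molecules that moved freely are one unit at the saddle point, and that motion is now vibration.

Four in five of 42 counted reactions of the class show a correction from +12.3 kcal/mol to +15.1 kcal/mol, median +13.8 kcal/mol; here it lies at the lower end of that range.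

Among these reactions a correction of +13.8 kcal/mol brought the electronic barrier to the one in free energy, within a margin of 1.5 kcal/mol, in at least four cases in five.

Here: 2.1 kcal/mol plus 13.8 kcal/mol makes 15.9 kcal/mol, against 14.4 kcal/mol computed: 1.5 kcal/mol apart, inside the margin.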